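Which bonds have to be made and broken in `C[C:9]1=[C:5](C=O)[C@@H:3]2[O:4][C:2](=O)[C@@:8]1(C(F)(F)F)[CH:10]=[CH:1]2>>O=[C:2]=[O:4].C[c:9]1[c:8](C(F)(F)F)[cH:10][cH:1][cH:3][c:5]1C=O`? Two bonds break, C8-C2 and C3-O4. No bond forms between atoms that are unbonded on the left, so the whole step is a loss of connections, with a rearrangement of the bonds that remain.

What do those two bonds hold in place? The reactant `C[C:9]1=[C:5](C=O)[C@H:3]2[CH:1]=[CH:10][C@:8]1(C(F)(F)F)[C:2](=O)[O:4]2` is a bicycle with its bridgeheads at C3 and C8. Three bridges of two atoms each join them: O4 and C2, C5 and C9, C1 and C10. Each of the three rings as drawn has six members. C3 carries a hydrogen and C8 the trifluoromethyl group. C2 carries a carbonyl oxygen and is bonded to O4, which makes this bridge the ester link of a lactone.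

What leaves? Cutting C8-C2 and C3-O4 frees that bridge at both ends. O4-C2 rises to a double bond, and the bridge departs as carbon dioxide, `O=C=O`.

What stays behind? The six carbons C1, C3, C5, C8, C9 and C10 remain as one ring, the six-membered ring of `C[c:9]1[c:5](C=O)[cH:3][cH:1][cH:10][c:8]1C(F)(F)F`. C9 bears the methyl group, with the trifluoromethyl group on C8 at one side and the formyl group on C5 at the other. C10, C1 and C3 each bear a hydrogen.

How do the ring bonds change? In the reactant, C9-C5 and C10-C1 are drawn double, and the other four ring bonds are drawn single. Those four, C8-C9, C8-C10, C1-C3 and C3-C5, gain double-bond character. All six end as bonds of one six-membered carbon ring.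

How high is the saddle point between these structures?

Each number in a solvent rests on single points at the gas-phase geometries, in electronic energy at B3LYP-D3(BJ)/def2-SVP, and is set against the gas phase; the barrier is counted from the minimum at the reactant end of the path; up to 0.5 kcal/mol counts as about the same. The calculation gives the loss of carbon dioxide from the bicycle a barrier of 14.8 kcal/mol in the gas phase. In the conductor-like model acetonitrile lowers the barrier by 0.4 kcal/mol and toluene lowers it by 0.2 kcal/mol: both count as about the same as in the gas phase. In SMD acetonitrile lowers the barrier by 0.4 kcal/mol and toluene lowers it by 0.2 kcal/mol: both count as about the same as in the gas phase. The conductor-like model and SMD lie within 0.5 kcal/mol of each other in the barrier, for each solvent. C3 and C8 each start with four neighbours and end with three. The charges are IAO charges. The labelled atoms as drawn are the ring carbons C1, C3, C5, C8, C9 and C10 and the bridge atoms C2 and O4, and at them C8-C2 and C3-O4 break, O4-C2 rises to a double bond, C8-C9, C8-C10, C1-C3 and C3-C5 gain double-bond character, and C10-C1 and C9-C5 go from drawn double bonds to bonds of the product ring. Signs aside, the labelled atoms bear about as much charge at the transition state as at the reactant end of the path. In every 100 steps computed alike whose labelled atoms bear about as much charge, signs aside, at the transition state, acetonitrile in the conductor-like model lowers the barrier in 51, raises it in 16 and leaves it about the same in 33: this step belongs to the 33 with about the same barrier; in SMD acetonitrile leaves this step's barrier about the same.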